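Look at this step with me: `C[C:9](=O)[O:5]/[CH:8]=[CH:3]\[CH:7]=[N:2]\CC#N>>C[C:9](=O)[N:2](CC#N)/[CH:7]=[CH:3]\[CH:8]=[O:5]`. Which groups sit at the reacting atoms? On O5 you find an acetyl group, with C9 as its carbonyl carbon and a methyl group on that carbon. The other neighbour of O5 is C8, one end of the double bond C3-C8. At the other end of the chain, N2 carries a cyanomethyl group and is doubly bonded to C7. What links the two ends? C3 joins C8 to C7, and you count three carbons between O5 and N2. As drawn, from left to right, this step is a 1,5-shift of an acyl group from oxygen to nitrogen. Which bonds change, then? N2-C9 forms and O5-C9 breaks. Now look along the chain: C7-C3 rises to a double bond, C8-O5 rises to a double bond, N2-C7 drops to a single bond and C3-C8 drops to a single bond. What is new in the product? C8 is now the carbon of an aldehyde group, and N2 bears the acetyl group, the cyanomethyl group and C7, each through a single bond. Both barriers are electronic energies in the gas phase, counted from the reactant at its lowest located minimum, on geometries from B3LYP-D3(BJ)/def2-SVP. The barrier of this step: 13.2 kcal/mol at B3LYP-D3(BJ)/def2-SVP; 15.4 kcal/mol at B3LYP-D3(BJ)/def2-TZVP; the move, +2.2 kcal/mol. The 146 steps of its class computed alike show +2.0 kcal/mol in the median for that change, eight of ten between +0.8 kcal/mol and +2.7 kcal/mol: this step lies inside that span. For a next step computed alike expect the barrier at B3LYP-D3(BJ)/def2-TZVP within 1.2 kcal/mol of its barrier at B3LYP-D3(BJ)/def2-SVP plus the class's median: eight of ten or more of the counted steps lay inside. Taken as it is, this step's barrier at B3LYP-D3(BJ)/def2-SVP misses the one at B3LYP-D3(BJ)/def2-TZVP by 2.2 kcal/mol; adding the median gives 15.2 kcal/mol and leaves 0.2 kcal/mol: within the allowance. This step is itself among the 146 steps counted.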